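Student: In `C=[C:1]([CH:6]=[C:8](O)O)[CH:9](C)[CH3:3]>>C[CH:9]=[CH2:3].C=[C:1]=[CH:6][CH:8](O)O`, which bonds change, and how high is the climb?

Begin with what is drawn. The reactant `C=[C:1]([CH:6]=[C:8](O)O)[CH:9](C)[CH3:3]` has at its centre the carbon C1. That carbon carries three things: a terminal methylene group through a double bond, the carbon C6, and the isopropyl carbon C9. C6 is doubly bonded to C8, and C8 bears two hydroxyl groups. On the other side, C9 carries two methyl groups, and one of them is C3 with the hydrogen H3.

Now set the products next to it: `C[CH:9]=[CH2:3]` and `C=[C:1]=[CH:6][CH:8](O)O`. The former H3 sits on C8, so C8-H3 forms and C3-H3 breaks. The isopropyl carbon is cut off from the rest, so C9-C1 breaks. C9-C3 rises to a double bond, which gives the three-carbon alkene. C1-C6 rises to a double bond next to the methylene double bond that C1 keeps, and C8-C6 drops to a single bond. Count the atoms involved, H3, C3, C9, C1, C6 and C8, and you have a ring of six atoms at the saddle point.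

What would one expect from the structures alone? A forecaster who saw no number reasoned that a strong carbon-carbon single bond must be given up here. It reasoned that the payback should be weak, since the new pi bond would sit in a cumulated pair of double bonds. The forecaster thought that the two hydroxyl groups would help C8 to take up the hydrogen. The forecaster expected the barrier to lie at the upper edge of what it thought usual for such fragmentations. It also reasoned that an energetically raised product should put the hydrogen closer to C8 than to C3 at the saddle point. By share of bond-order change, the forecaster expected the breaking bond to hydrogen to be further along than the forming one.

Now the geometry. The calculation gives 1.28 Å for C8-H3 and 1.47 Å for C3-H3 and 2.13 Å for C9-C1 at the transition state. On the forming bond to hydrogen: the forecast of 1.36 Å for C8-H3 is 0.08 Å longer than the calculated value and counts as a hit. On the breaking one: the forecast of 1.40 Å for C3-H3 is 0.07 Å shorter than the calculated value and counts as a hit.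

Distances do not tell how far a bond has changed, and for that we turn to bond orders; bond orders are Wiberg bond orders in the IAO basis and charges are IAO charges, at B3LYP-D3(BJ)/def2-SVP on the data set's geometries. On the hydrogen's two bonds: C8-H3 has made 59% of its change in bond order at the transition state, and C3-H3 has made 62% of its change in bond order. On these two bonds against each other: the blind forecast that C3-H3 would be further along than C8-H3 at the transition state stays open: the calculation does not settle it. For the carbon-carbon bond, C9-C1 has made 56% of its change in bond order at the transition state. In the calculation's terms, this is a central transition state.

What about the three bonds in the ring that only shift in order? The calculation gives a C9-C3 bond order of 1.43 at the transition state, a C1-C6 bond order of 1.51 and a C8-C6 bond order of 1.21.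

Only now the energies, with a word on convention: unless something else is named, an energy here is an electronic energy at B3LYP-D3/TZVP in the gas phase, and a barrier is counted from the reactant as the data set optimised it on its own. The energies are the RGD1 data set's own, at B3LYP-D3/TZVP; the set assigned the saddle point to this reaction with a trained classifier and reports no path followed from it at a DFT level; bond orders and charges are ours, at B3LYP-D3(BJ)/def2-SVP on the data set's geometries. The calculation gives a 76.4 kcal/mol barrier in electronic energy at B3LYP-D3/TZVP in the gas phase (above the reactant as the data set optimised it on its own). On this height: the blind forecast of 50.0 kcal/mol for the barrier in electronic energy at B3LYP-D3/TZVP in the gas phase (above the reactant as the data set optimised it on its own) lies 26.4 kcal/mol under the calculated value. Comparing the two sides, the calculation gives a reaction energy in electronic energy at B3LYP-D3/TZVP in the gas phase (between the molecules of the two sides, each as the data set optimised it on its own) that comes to 40.9 kcal/mol. For the way back, from the two products to the saddle point, it gives a reverse barrier in electronic energy at B3LYP-D3/TZVP in the gas phase (above the separate products, each as the data set optimised it on its own) that comes to 35.5 kcal/mol.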